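What sits on the reacting atoms in `C1CC[CH:2]=[N+:5]([O-:7])C1.C[N:8]=[CH2:9]>>C[N:8]1[O:7][N:5]2CCCC[C@@H:2]2[CH2:9]1`: C2 carries one hydrogen and a ring methylene, N5 carries O7 and a second ring methylene, N8 carries a methyl group, and C9 is a methylene end with two hydrogens. As drawn, from left to right, this step is a 1,3-dipolar cycloaddition of a nitrone to an imine. This way round is one of two ways in which these two partners could add; calculation alone does not settle which way such partners take in an experiment.

The nitrone is a six-membered ring of five carbons and N5, with four methylenes running from C2 round to N5, a C2-N5 double bond, a formal plus charge on N5 and a formal minus charge on O7. The imine is the open-chain partner, with N8 double-bonded to C9. On the product side stands one neutral molecule, `C[N:8]1[CH2:9][C@H:2]2CCCC[N:5]2[O:7]1`, a fused bicycle. Two bonds form: C2-C9 is new, joining the ring carbon to the methylene end, and O7-N8 is new, joining the oxygen to the imine nitrogen. Nothing breaks outright. C2-N5 drops to a single bond, and C9-N8 drops to a single bond. The formal charges on N5 and O7 are gone. The new ring has five members, N8, O7, N5, C2 and C9, and it shares the C2-N5 bond with the six-membered ring. O7 now stands between two nitrogens, N5 and N8. C2 is drawn as a stereocentre in the product.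

The energies are electronic, in the gas phase; reaction energies are differences between the separate, relaxed molecules of the two sides; only the level of the energy changes: the geometries are those of B3LYP-D3(BJ)/def2-SVP. From B3LYP-D3(BJ)/def2-SVP to ωB97M-V/def2-TZVP this step's reaction energy goes from -0.2 kcal/mol to -3.0 kcal/mol; that is a shift of -2.8 kcal/mol. For this class (73 counted steps), the shift has a median of -2.9 kcal/mol, eight of ten from -5.4 kcal/mol to -1.5 kcal/mol; not among those counted, this step lies inside that span. For a further step in this class, the reaction energy at ωB97M-V/def2-TZVP is estimated as the one at B3LYP-D3(BJ)/def2-SVP less 2.9 kcal/mol, give or take 2.5 kcal/mol, as far as that span reaches from the median; the margin tells how well the one level can stand in for the other in this class, not how accurate either is. On this step: -0.2 kcal/mol less 2.9 kcal/mol gives -3.1 kcal/mol, where ωB97M-V/def2-TZVP gives -3.0 kcal/mol; 0.1 kcal/mol apart, inside the margin.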